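Start at the reactant end of the path, before any bond has started to change. The reaction as drawn is `COC(=O)[C:5]1=[C:4](c2ccc(C#N)cc2)[C@H:8]2O[C@@H:3]1[CH:9]=[CH:6]2>>COC(=O)[C:5]#[C:4]c1ccc(C#N)cc1.o1[cH:8][cH:6][cH:9][cH:3]1`. The step drawn here, read from left to right, is a retro-Diels-Alder loss of an alkyne from a 7-oxanorbornadiene to a furan.

The reactant `COC(=O)[C:5]1=[C:4](c2ccc(C#N)cc2)[C@@H:8]2[CH:6]=[CH:9][C@H:3]1O2` is a bicyclic skeleton: six carbons in a ring, with a single oxygen bridging across it. Now read the labels round that ring. C3 and C8 are the two bridgehead carbons; each carries one hydrogen, and each is bonded to the bridging oxygen. Two carbon bridges run between them. One is made of C9 and C6, joined by a double bond and carrying a hydrogen apiece, with C9 bonded to C3 and C6 bonded to C8. The other is made of C5 and C4, also joined by a double bond, with C5 bonded to C3 and C4 bonded to C8.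

The second bridge is where the substituents sit. C5 carries the ester group, a methyl ester attached through its carbonyl carbon. C4 carries a benzene ring attached directly, and that ring has a cyano group at the position opposite the bond to C4. The two bonds that are to break therefore differ in what they hold: C8-C4 runs from a bridgehead to the carbon with the benzene ring, and C3-C5 runs from the other bridgehead to the carbon with the ester group.

Now for what has to change on the way to the products. Two bonds break, C8-C4 and C3-C5. That frees C5 and C4 from the skeleton, with their groups still on them. C5-C4 rises to a triple bond. The alkyne `COC(=O)[C:5]#[C:4]c1ccc(C#N)cc1` has the ester group on C5 and the ring with its cyano group on C4. What stays behind is the chain C3, C9, C6, C8, closed through the oxygen. C8-C6 rises to a double bond, C9-C3 rises to a double bond, and C6-C9 drops to a single bond. That chain with its oxygen is the furan `c1ccoc1`, and its four carbons keep their hydrogens. One molecule goes in, and two come out.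

A bond's progress is the share made of its change in Wiberg bond order from end to end of the path; the energies, electronic, in the gas phase, at B3LYP-D3(BJ)/def2-SVP, count from the minimum at the reactant end of the path. The barrier comes to 33.5 kcal/mol, the reaction energy to +9.4 kcal/mol. The saddle point in numbers: C8-C4 2.59 Å (bond order 0.21) and C3-C5 1.86 Å (bond order 0.54). At the saddle point the two breaking bonds have come 60% of their way on the mean; its class, 90 steps computed alike, has a median of 60%, with eight of ten from 59% to 62%: this step lies at that median. Of these steps the half with a reaction energy of +11.2 kcal/mol or under has its saddle points at a median of 60%, the other half at 61%: within a point of each other: in this class the two halves do not part; this step is of the less uphill half. Its class beside two others computed alike, in the order of their median reaction energies; each gives that median and the median of how far the bonds have come at the saddle points: a 1,3-dipolar cycloaddition of a nitrile ylide to an alkyne, 46 steps: -91.5 kcal/mol, 16%; a [3,3]-sigmatropic rearrangement of an allylic cyanate or thiocyanate to an isocyanate or isothiocyanate, 162 steps: -29.8 kcal/mol, 38%; this step's class, 90 steps: +11.2 kcal/mol, 60%. Within 2 points of the median of this step's class: there lie eight of ten or more of its steps, and so much a next step of the class has to allow for. B3LYP-D3(BJ)/def2-SVP puts this step's barrier too low: on the same geometries ωB97M-V/def2-TZVP gives 41.1 kcal/mol.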